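What barrier and what reaction energy does each level of theory give for the step `COc1ccc([C:8]2=[C:2](Cl)[CH2:9][C:3](=[O:1])[CH2:7]2)cc1>>COc1ccc([C:8]([C:2](Cl)=[CH2:9])=[CH2:7])cc1.[C-:3]#[O+:1]`?

C3 carries O1 as a ketone and stands between the two methylene groups C7 and C9. C9 is bonded to C2, which bears the chlorine, and C7 is bonded to C8, which bears the methoxyphenyl ring. C2 and C8 share the double bond of the five-membered ring. As drawn, C9-C3 and C7-C3 break, so two bonds break and C3 leaves with O1 as carbon monoxide. C9-C2 rises to a double bond, C8-C7 rises to a double bond, C3-O1 rises to a triple bond, and C2-C8 drops to a single bond. On the right, C7 and C9 are the methylene ends of an open chain.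

The step drawn here, read from left to right, is a cheletropic loss of carbon monoxide from a cyclic ketone to a diene.

The saddle point and the minima on both sides were optimised at B3LYP-D3(BJ)/def2-SVP, and every other level here is a single point on those geometries. How high is the barrier at the level of the geometry? What does a change of basis set give, and what does a change of both functional and basis set give? What shift separates each single point from the level of the geometry?

Energies are given in electronic energy at B3LYP-D3(BJ)/def2-SVP in the gas phase, unless something else is named, and a barrier is counted from the reactant at its lowest located minimum. On the structures as optimised, the calculation gives a 57.2 kcal/mol barrier in electronic energy above the reactant at its lowest located minimum at B3LYP-D3(BJ)/def2-SVP in the gas phase and a 33.0 kcal/mol reaction energy in electronic energy between the separate, relaxed molecules of the two sides at B3LYP-D3(BJ)/def2-SVP in the gas phase.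

Next comes a change of basis set. On those geometries, the calculation yields a 55.0 kcal/mol barrier in electronic energy above the reactant at its lowest located minimum at B3LYP-D3(BJ)/6-31G(d)//B3LYP-D3(BJ)/def2-SVP in the gas phase alongside a 32.2 kcal/mol reaction energy in electronic energy between the separate, relaxed molecules of the two sides at B3LYP-D3(BJ)/6-31G(d)//B3LYP-D3(BJ)/def2-SVP in the gas phase. In electronic energy in the gas phase, the change from B3LYP-D3(BJ)/def2-SVP to B3LYP-D3(BJ)/6-31G(d)//B3LYP-D3(BJ)/def2-SVP lowers the barrier, counted from the reactant at its lowest located minimum, by 2.2 kcal/mol.

The same basis set comes up once more. Those geometries then supply a 56.6 kcal/mol barrier in electronic energy above the reactant at its lowest located minimum at B3LYP/6-31G(d)//B3LYP-D3(BJ)/def2-SVP in the gas phase and a 29.3 kcal/mol reaction energy in electronic energy between the separate, relaxed molecules of the two sides at B3LYP/6-31G(d)//B3LYP-D3(BJ)/def2-SVP in the gas phase. In electronic energy in the gas phase, the change from B3LYP-D3(BJ)/def2-SVP to B3LYP/6-31G(d)//B3LYP-D3(BJ)/def2-SVP moves the barrier, counted from the reactant at its lowest located minimum, by 0.6 kcal/mol, which counts as about the same.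

The remaining three levels share one basis set and differ in the functional. Taking these in turn, the same geometries return a 56.2 kcal/mol barrier in electronic energy above the reactant at its lowest located minimum at M06-2X/def2-TZVP//B3LYP-D3(BJ)/def2-SVP in the gas phase and a 25.1 kcal/mol reaction energy in electronic energy between the separate, relaxed molecules of the two sides at M06-2X/def2-TZVP//B3LYP-D3(BJ)/def2-SVP in the gas phase.

On those geometries the calculation also delivers a 60.5 kcal/mol barrier in electronic energy above the reactant at its lowest located minimum at PBE0-D3(BJ)/def2-TZVP//B3LYP-D3(BJ)/def2-SVP in the gas phase with a 37.5 kcal/mol reaction energy in electronic energy between the separate, relaxed molecules of the two sides at PBE0-D3(BJ)/def2-TZVP//B3LYP-D3(BJ)/def2-SVP in the gas phase. In electronic energy in the gas phase, the change from B3LYP-D3(BJ)/def2-SVP to PBE0-D3(BJ)/def2-TZVP//B3LYP-D3(BJ)/def2-SVP raises the barrier, counted from the reactant at its lowest located minimum, by 3.3 kcal/mol.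

On the same geometries, the last of the three arrives at a 57.9 kcal/mol barrier in electronic energy above the reactant at its lowest located minimum at ωB97M-V/def2-TZVP//B3LYP-D3(BJ)/def2-SVP in the gas phase with a 26.1 kcal/mol reaction energy in electronic energy between the separate, relaxed molecules of the two sides at ωB97M-V/def2-TZVP//B3LYP-D3(BJ)/def2-SVP in the gas phase. In electronic energy in the gas phase, the change from B3LYP-D3(BJ)/def2-SVP to ωB97M-V/def2-TZVP//B3LYP-D3(BJ)/def2-SVP moves the barrier, counted from the reactant at its lowest located minimum, by 0.7 kcal/mol, which counts as about the same.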